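Look at the board with me: `[CH2:8]=[S+:6][O-:9].Fc1c(F)c(F)c([C:2]#[CH:7])c(F)c1F>>Fc1c(F)c(F)c([C:2]2=[CH:7][CH2:8][S:6][O:9]2)c(F)c1F`. You have only these structures, so start where the forecaster started. The forecaster's first thought was that C8 should be the nucleophilic end of the left-hand molecule. The forecaster reasoned that the negative charge on O9 would spread toward that carbon through S6.

The step drawn here, read from left to right, is a 1,3-dipolar cycloaddition of a sulfine (a thiocarbonyl oxide) to an alkyne.

Partner A is `[CH2:8]=[S+:6][O-:9]`, which bears S6, C8 and O9, and partner B is `[CH:7]#[C:2]c1c(F)c(F)c(F)c(F)c1F`, which bears C2 and C7. Count the ring on the right with me: C2, C7, C8, S6 and O9 make five atoms. C8-C7 and O9-C2 are the two new bonds.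

What about partner B? The forecaster reasoned that the pentafluorophenyl group on C2 would lower the empty orbitals and polarize the triple bond. It thought that C7 would be the carbon most willing to accept electron density from C8.

So which bond should lead? The forecaster expected C8-C7 to lead, since that bond was thought to be the driving interaction. It reasoned that O9 would be a reluctant nucleophile and that the ortho fluorines would shield C2. It therefore expected the C8-C7 distance at the transition state to be noticeably shorter than the O9-C2 distance.

How high should the barrier be? The forecaster argued that the alkyne would have to distort from linearity and that partner A would have to bend. It judged that the aryl group should help but that a terminal alkyne would be a modest reaction partner. It concluded that the addition would not be very fast.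

And the look of the transition state? The forecaster pictured one bond ahead of the other and the alkyne partly bent. It concluded that the transition state would stand centrally between complex and product.

Now open the calculation, and take the new bond at C7. The optimised transition state has C8-C7 measuring 2.04 Å at the transition state. The forecast of 2.20 Å for C8-C7 came out 0.16 Å too long.

And the contact at oxygen? Here the same structure has O9-C2 measuring 2.65 Å. The forecast of 2.55 Å for O9-C2 came out 0.10 Å too short, which counts as a hit.

For scale, the finished ring has C8-C7 measuring 1.51 Å at the product end of the path and O9-C2 measuring 1.36 Å.

How far have the bonds come at the saddle point? The charges are IAO charges and the bond orders are of Wiberg's kind, in the IAO basis, at B3LYP-D3(BJ)/def2-SVP. You find C8-C7 with a bond order of 0.43 at the transition state and O9-C2 with a bond order of 0.15. Inside the two partners you read C7-C2 with a bond order of 2.44, C8-S6 with a bond order of 1.33 and S6-O9 with a bond order of 1.22. C8-C7 has made 42% of its change in bond order, and O9-C2 has made 14% of its change in bond order. On average the two forming bonds stand at 28% of their change in bond order. The blind forecast that the transition state would be central does not hold: this is an early transition state. The path has a single stage.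

Which way does charge move? The gap from the HOMO of partner B to the LUMO of partner A at B3LYP-D3(BJ)/def2-SVP, 4.9 eV, is smaller than the gap from the HOMO of partner A to the LUMO of partner B at B3LYP-D3(BJ)/def2-SVP, 5.4 eV. Partner A has taken up 0.03 e of charge at the transition state, and partner B has given up 0.03 e of charge at the transition state.

What does it cost to reach this structure? Energies are given in free energy (low modes after Grimme, 1 atm) at ωB97M-V/def2-TZVP//B3LYP-D3(BJ)/def2-SVP in the gas phase, unless something else is named, and a barrier is counted from the complex of the two partners. The electronic distortion energy of partner A at B3LYP-D3(BJ)/def2-SVP in the gas phase, 10.5 kcal/mol, is larger than that of partner B, 7.3 kcal/mol. The 10.5 kcal/mol of electronic energy to distort partner A, the 7.3 kcal/mol of electronic energy to distort partner B and the electronic interaction energy of -9.3 kcal/mol between them add up to the barrier of 8.5 kcal/mol in electronic energy above the separated molecules at B3LYP-D3(BJ)/def2-SVP in the gas phase.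

Where does the path end? The step as a whole comes to a -40.4 kcal/mol reaction energy in free energy (low modes after Grimme, 1 atm) between the minima at the two ends of the path at ωB97M-V/def2-TZVP//B3LYP-D3(BJ)/def2-SVP in the gas phase.

And the height of the step itself? The calculation arrives at a barrier in free energy (low modes after Grimme, 1 atm) above the complex of the two partners at ωB97M-V/def2-TZVP//B3LYP-D3(BJ)/def2-SVP in the gas phase that comes to 25.8 kcal/mol. The blind forecast of 24.0 kcal/mol for the barrier in free energy (low modes after Grimme, 1 atm) above the complex of the two partners at ωB97M-V/def2-TZVP//B3LYP-D3(BJ)/def2-SVP in the gas phase came out 1.8 kcal/mol too low, which counts as a hit.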